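In `[N-:3]=[N+:4]=[O:1].C[Si](C)(C)O[CH:6]=[CH2:8]>>C[Si](C)(C)O[C@@H:6]1[N:3]=[N:4][O:1][CH2:8]1` two bonds have to be made, O1-C8 and N3-C6, each joining an end of one molecule to an end of the other, and no pair of atoms comes apart. One molecule is nitrous oxide, an unbranched chain of three atoms: the terminal nitrogen N3 is drawn with a formal negative charge, the central nitrogen N4 with a formal positive charge, and O1 stands at the other end, double-bonded to N4. The other is trimethylsilyl vinyl ether, an alkene whose double bond joins C6 and C8. C6 carries one hydrogen and the oxygen of the trimethylsilyloxy group, whose silicon bears three methyl groups; C8 is a methylene end with no substituent. In the same step, O1-N4 drops to a single bond and C8-C6 drops to a single bond. The product has a new ring of five atoms; C6 is now a saturated carbon bearing N3, C8 a methylene carbon bearing O1, and N3 and N4 carry no formal charge. This reaction's class has a card (a summary in numbers, counted over reactions of one class), which rests on 33 reactions of our own computing; each is, as drawn, a 1,3-dipolar cycloaddition of nitrous oxide to an alkene; all of them pair nitrous oxide with N-allylmaleimide, or a monosubstituted or 1,1-disubstituted alkene; of each the card counts the path that bonds the substituted carbon of the alkene to the nitrogen end of the dipole. Energies are electronic energies at ωB97M-V/def2-TZVP//B3LYP-D3(BJ)/def2-SVP in the gas phase; a barrier counts from the separated molecules. The card's median barrier is 28.8 kcal/mol, and eight of ten of its barriers lie between 27.2 kcal/mol and 31.8 kcal/mol. The card's test on itself: each member is left out in turn and given the median of the others; the mean absolute error is 1.6 kcal/mol, and 73% of the estimates lie within two kcal/mol. The card's estimate for this reaction, made without it, comes to 28.8 kcal/mol. This reaction's barrier from the calculation itself is 31.8 kcal/mol. Of the card's barriers eight in ten fill a range, and this one lies at its upper edge, within 0.1 kcal/mol of that end. The estimate missed by 3.0 kcal/mol, too low; that is larger than the card's mean error of 1.6 kcal/mol. At the saddle point, the card has O1-C8 between 1.97 Å and 2.07 Å in eight of ten reactions and estimates 2.02 Å; calculated: 2.01 Å; the card has N3-C6 between 2.02 Å and 2.07 Å in eight of ten reactions and estimates 2.05 Å; calculated: 2.04 Å.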